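`c1ccc([C:1]([CH:7]=[C:3]=[O:9])=[O:8])cc1.C[C:6](CF)=[O:10]`

What changes at the barrier when the phenyl group on C1 of this ketene is replaced by a trifluoromethyl group?

Start with the drawing. The phenyl member runs as `c1ccc([C:1]([CH:7]=[C:3]=[O:9])=[O:8])cc1.C[C:6](CF)=[O:10]>>C[C@@:6]1(CF)[O:8][C:1](c2ccccc2)=[CH:7][C:3](=[O:9])[O:10]1`. Its ketene, `[O:9]=[C:3]=[CH:7][C:1](=[O:8])c1ccccc1`, carries the phenyl group on the carbonyl carbon C1, and the ketone partner is `C[C:6](=[O:10])CF`. The other member uses `[O:9]=[C:3]=[CH:7][C:1](=[O:8])C(F)(F)F`, with the trifluoromethyl group on that same carbon and the same ketone. The product `C[C@:6]1(CF)[O:10][C:3](=[O:9])[CH:7]=[C:1](c2ccccc2)[O:8]1` is a six-membered ring. Two bonds form, O8-C6 and C3-O10. C1 itself forms no new bond, but it is joined to O8, which does. In the product C1-C7 rises to a double bond and O8-C1, C3-C7 and C6-O10 each drop to a single bond.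

The forecaster reasoned that the barrier would depend mostly on how strongly C3 attracts the ketone oxygen O10. It expected the trifluoromethyl group to pull electron density out of the conjugated unit and leave C3 a more electron-poor target. It reasoned that the phenyl group would stabilise the free ketene and that this stabilisation would have to be given up on the way to the transition state. The forecaster concluded that the trifluoromethyl member should have the lower barrier, and that the gap should be appreciable.

Barriers are counted from the separated molecules; unless something else is named they are given in electronic energy, in the gas phase, at ωB97M-V/def2-TZVP//B3LYP-D3(BJ)/def2-SVP. On the ordering of the two members, the blind forecast that the trifluoromethyl member would have the lower barrier holds: the barrier in electronic energy above the separated molecules at ωB97M-V/def2-TZVP//B3LYP-D3(BJ)/def2-SVP in the gas phase for the phenyl member, 3.3 kcal/mol, is higher than that for the trifluoromethyl member, 2.0 kcal/mol. The blind forecast of 3.0 kcal/mol for the gap by which the trifluoromethyl member would lie below the other, both barriers taken in electronic energy above the separated molecules at ωB97M-V/def2-TZVP//B3LYP-D3(BJ)/def2-SVP in the gas phase, came out 1.7 kcal/mol too large, which counts as a hit. The barrier in electronic energy above the separated molecules at ωB97M-V/def2-TZVP//B3LYP-D3(BJ)/def2-SVP in the gas phase of the phenyl member lies 1.3 kcal/mol above that of the trifluoromethyl member.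

Now we can look inside each transition state, and here bond orders are Wiberg bond orders in the IAO basis and charges are IAO charges, at B3LYP-D3(BJ)/def2-SVP. The transition state is early in both members. The group on C1 stands next to O8, and the bond to ask about is O8-C6. The two members are about the same in the share of its change in bond order that O8-C6 has made, the charge on C3 and the charge on C6, all at the transition state. Oxygen O8 itself carries -0.47 e on O8 at the transition state of the phenyl member, and in the other member it carries -0.45 e on O8 at the transition state of the trifluoromethyl member.

Then take the other new bond, C3-O10. Here the share of its change in bond order that C3-O10 has made at the transition state of the trifluoromethyl member, 33%, is larger than that at the transition state of the phenyl member, 27%. Its oxygen tells us this: the charge on O10 at the transition state of the trifluoromethyl member, -0.37 e, is more positive than that at the transition state of the phenyl member, -0.40 e.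

Where does the step end? The reaction energy in electronic energy between the separate, relaxed molecules of the two sides at ωB97M-V/def2-TZVP//B3LYP-D3(BJ)/def2-SVP in the gas phase for the phenyl member, -29.9 kcal/mol, is lower than that for the trifluoromethyl member, -28.2 kcal/mol. Finally, the barrier in electronic energy above the separated molecules at B3LYP-D3(BJ)/def2-SVP in the gas phase for the trifluoromethyl member, -4.3 kcal/mol, is lower than that for the phenyl member, -2.7 kcal/mol.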